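I start with the ring of six reacting atoms at the saddle point of `CO[c:5]1[cH:8][cH:6]o[cH:7]1.c1cncc(C[CH:2]=[O:3])c1>>CO[C:5]1=[CH:8][C@@H:6]2O[C@H:7]1[O:3][C@H:2]2Cc1cccnc1`. I walk it by the labels: C6, C8, C5, C7, O3, C2, then back to C6. The saddle point is exo.

Now the structures. On the left, C6 and C7 are the two carbons bonded to the oxygen of the five-membered ring. C5 carries the methoxy group. C2 is the aldehyde carbon, O3 is its oxygen, and a methylene links C2 to the pyridine ring. Two bonds must form: C6-C2 and C7-O3. C2-O3 drops to a single bond. C8-C5 rises to a double bond. C6-C8 and C5-C7 each drop to a single bond.

As drawn, from left to right, this step is a hetero-Diels-Alder reaction of a diene with a heterodienophile.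

I fix the geometry next. The saddle point and the minima on both sides were optimised at B3LYP-D3(BJ)/def2-SVP. Every other level here is a single point on those geometries. I have three questions. How high is the barrier at the geometry's own level? What does B3LYP/def2-SVP give for this saddle point? What does ωB97M-V/def2-TZVP give?

Unless something else is named, barriers are counted from the separated molecules and given in electronic energy, in the gas phase, at B3LYP-D3(BJ)/def2-SVP. I take the geometry's own level now, and the calculation finds a barrier of 21.0 kcal/mol in electronic energy above the separated molecules at B3LYP-D3(BJ)/def2-SVP in the gas phase. The single point with the same basis set yields a barrier of 29.2 kcal/mol in electronic energy above the separated molecules at B3LYP/def2-SVP//B3LYP-D3(BJ)/def2-SVP in the gas phase. The other single point yields a barrier of 23.7 kcal/mol in electronic energy above the separated molecules at ωB97M-V/def2-TZVP//B3LYP-D3(BJ)/def2-SVP in the gas phase.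

Now the two sides of the step, in the same order of levels. The geometry's own level has a -1.0 kcal/mol reaction energy in electronic energy between the separate, relaxed molecules of the two sides at B3LYP-D3(BJ)/def2-SVP in the gas phase. The first single point has a 5.3 kcal/mol reaction energy in electronic energy between the separate, relaxed molecules of the two sides at B3LYP/def2-SVP//B3LYP-D3(BJ)/def2-SVP in the gas phase. The second has a -5.3 kcal/mol reaction energy in electronic energy between the separate, relaxed molecules of the two sides at ωB97M-V/def2-TZVP//B3LYP-D3(BJ)/def2-SVP in the gas phase.

I turn to the shifts and keep that order. What does the dispersion term do here? At B3LYP-D3(BJ)/def2-SVP, in electronic energy, the D3(BJ) dispersion term lowers the barrier, counted from the separated molecules, by 8.2 kcal/mol. What separates the remaining single point from the geometry's own level? From B3LYP-D3(BJ)/def2-SVP to ωB97M-V/def2-TZVP//B3LYP-D3(BJ)/def2-SVP the barrier, counted from the separated molecules, rises by 2.7 kcal/mol; both barriers are in electronic energy in the gas phase.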